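How far apart do the two computed barriers of this step lie, and what do I allow for on the next step of its kind?

Let us begin with the groups on and next to the reacting atoms, as drawn in `[H]/N=[C:1](\C)[C:8](=C)[N:6]=[CH2:7]>>[H]/N=[C:1](\C)[N+:6](=[CH2:7])[C-:8]=C`. A class here gathers steps in which the same bonds change; in this step a carbon-nitrogen bond forms and a carbon-carbon bond breaks; its fellow members are steps that start from one molecule, from two public data sets, recomputed here. Membership goes by the changing bonds and by which of them share an atom, not by what else the molecule bears; the largest member has 10 non-hydrogen atoms.

The reactant is an open chain with no ring. C1 is an imine carbon: it carries a methyl group, a double bond to a nitrogen that bears one hydrogen, and a single bond to C8. C8 carries a methylene group by a double bond, and its other single bond goes to N6. N6 has two neighbours, C8 on one side and C7 on the other; the link to C7 is a double bond, and C7 is a methylene end. The reacting atoms C1, C8 and N6 thus span a chain of three. In the step, the C8-C1 bond breaks and the C1-N6 bond forms, so the imine carbon, with its methyl group and its nitrogen, passes from C8 to N6. In the product, N6 bears three neighbours, C1, C7 and C8, and a formal positive charge, while C8, left with N6 and its methylene group, bears a formal negative charge.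

Geometries from B3LYP-D3(BJ)/def2-SVP; on them electronic energies in the gas phase, barriers from the minimum at the reactant end of the path. The barrier of this step: 74.8 kcal/mol at B3LYP/def2-SVP; 75.6 kcal/mol at B3LYP-D3(BJ)/def2-SVP; the move, +0.8 kcal/mol. For that change the class's median is -0.3 kcal/mol over 297 steps computed alike; eight of ten lie between -1.0 kcal/mol and +0.4 kcal/mol; this step lies over the upper end of that span. A small median move, -0.3 kcal/mol: the allowance is what to mind; the barrier at B3LYP-D3(BJ)/def2-SVP of a next step computed alike is estimated by its barrier at B3LYP/def2-SVP with the class's median added, give or take 0.7 kcal/mol: eight of ten or more of the counted steps lay inside. If nothing is added, this step's barrier at B3LYP/def2-SVP is 0.8 kcal/mol off the one at B3LYP-D3(BJ)/def2-SVP; with the median added the sum reads 74.5 kcal/mol and misses by 1.1 kcal/mol: outside the allowance; here the barrier at B3LYP/def2-SVP taken as it is lies nearer than the sum. This step belongs to the 297 steps counted.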